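The forecaster saw the drawn structures and the two bonds that change, and it saw no number of the calculation. The step as drawn is `c1c(cc([c:7](n1)[Cl:5])/C=C/c1ncccc1)OC[C@H]1CCCN1C.C[S-:9]>>[c:7]1([S:9]C)ncc(OC[C@@H]2N(CCC2)C)cc1/C=C/c1ccccn1.[Cl-:5]`.

What happens here is an attack by an anionic nucleophile at a halogen-bearing aromatic carbon.

In the substrate C7 is a ring carbon next to the ring nitrogen, and it bears Cl5. In the methanethiolate S9 carries the negative charge. C7-S9 forms and C7-Cl5 breaks.

What might the structures alone promise? The forecaster reasoned that the ring nitrogen would accept negative charge. It argued that the alkoxy group would feed electron density into the positions that must carry that charge and raise the barrier somewhat. The forecaster thought that the vinylpyridyl group would spread some charge. The forecaster judged thiolate less aggressive than an alkoxide, but it expected an anion in the gas phase to be reactive. The forecaster reasoned that chloride would hold its charge better than thiolate, and it expected a clearly exothermic step. It inferred a transition state somewhat early with respect to chloride departure. It expected C7-Cl5 to be moderately stretched at the transition state and C7-S9 to be somewhat longer than in the product. It reasoned that the partners in contact would be stabilised, and it expected the entropy lost on tightening to count in the barrier. The forecaster concluded with one figure for the barrier.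

How high is the barrier? For the energies, gas-phase free energy (298 K, 1 atm, low modes after Grimme) is meant, measured from the complex of both partners. The neural network potential OrbMol v2 gave the energies and structures. Over this step the computation returns a 29.8 kcal/mol barrier. The blind guess of 16.0 kcal/mol for the barrier ended up 13.8 kcal/mol too low. The step as a whole has a -23.2 kcal/mol reaction energy from one end of the path to the other, where the products stay together as one complex. The start is one located arrangement of the partners, in one conformer, which need not be the lowest.

Where does the charge sit at the saddle point? Wiberg bond orders and charges stem from GFN2-xTB. The methanethiolate has given up electron density at the saddle point, and the substrate has taken up electron density at the transition state.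

How far has the bond to sulfur come? The optimised structures give it a C7-S9 bond order of 0.40 at the transition state. Its two lengths are C7-S9 at 1.78 Å in the path's last minimum and C7-S9 at 2.39 Å in the transition structure. The guess of 2.20 Å for C7-S9 ended up 0.19 Å too short.

And the bond to chlorine? The saddle point shows a C7-Cl5 bond order of 0.91. Its two lengths are C7-Cl5 at 1.76 Å in the path's first minimum and C7-Cl5 at 1.80 Å at the saddle. The guess of 2.03 Å for C7-Cl5 came out 0.23 Å too long. The potential was built to copy ωB97M-V/def2-TZVPD. To match DFT on steps of this kind, the energy of the saddle point was lowered by three tenths of a kcal/mol.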